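The carbodiimide `C[N:2]=[C:3]=[N:8]C(F)(F)F` carries a methyl group on N2 and a trifluoromethyl group on N8, with C3 between the two nitrogens. Its partner is the acid `CC(=O)O`. The reaction as drawn is `C[N:2]=[C:3]=[N:8]C(F)(F)F.C[C:5](=[O:1])[OH:7]>>C/[N:2]=[C:3](/[NH:8]C(F)(F)F)[O:1][C:5](C)=[O:7]`: N8-H7 and C3-O1 form, and O7-H7 breaks. The benzyl member starts from `CN=[C:3]=[N:8]Cc1ccccc1`, with a benzyl group on N8 in place of the trifluoromethyl group and the rest of the pair unchanged. The varied group stands directly on N8, the atom that takes up H7, and next to C3, the atom that takes up O1.

From the structures one would expect two effects pulling in opposite directions. The trifluoromethyl group should drain electron density from N8 and make proton transfer to that nitrogen less favourable. The same group should also make the cumulene strongly electrophilic at C3. The benzyl group should offer neither strong activation nor strong deactivation. The forecaster reasoned that bond formation at C3 would dominate the barrier and that the proton would move easily once N8 had gained charge. The forecaster concluded that the activation would outweigh the lost basicity. The forecaster expected the trifluoromethyl member to have the lower barrier and guessed a definite gap between the two members.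

What follows is electronic energy at ωB97M-V/def2-TZVP on geometries from B3LYP-D3(BJ)/def2-SVP in the gas phase wherever nothing else is named, with each barrier counted from the complex of the two partners. On the direction of the effect, the blind forecast that the trifluoromethyl member would have the lower barrier does not hold: the barrier in electronic energy above the complex of the two partners at ωB97M-V/def2-TZVP//B3LYP-D3(BJ)/def2-SVP in the gas phase for the trifluoromethyl member, 18.4 kcal/mol, is higher than that for the benzyl member, 16.9 kcal/mol. The blind forecast of 3.0 kcal/mol for the gap by which the trifluoromethyl member would lie below the other, both barriers taken in electronic energy above the complex of the two partners at ωB97M-V/def2-TZVP//B3LYP-D3(BJ)/def2-SVP in the gas phase, came out 4.5 kcal/mol too large. From one member to the other, the barrier in electronic energy above the complex of the two partners at ωB97M-V/def2-TZVP//B3LYP-D3(BJ)/def2-SVP in the gas phase of the trifluoromethyl member lies 1.5 kcal/mol above that of the benzyl member.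

The transition states can now be read bond by bond, and bond orders are Wiberg bond orders in the IAO basis, at B3LYP-D3(BJ)/def2-SVP. The question goes to N8-H7, the bond forming at the atom that carries the varied group. N8-H7 at the transition state of the trifluoromethyl member, 1.30 Å, is longer than that bond at the transition state of the benzyl member, 1.15 Å. On the same bond, the share of its change in bond order that N8-H7 has made at the transition state of the trifluoromethyl member, 44%, is smaller than that at the transition state of the benzyl member, 63%. H7 must also leave O7, and O7-H7 is the bond that breaks in the same step. O7-H7 at the transition state of the benzyl member, 1.37 Å, is longer than that bond at the transition state of the trifluoromethyl member, 1.17 Å, and the share of its change in bond order that O7-H7 has made at the transition state of the benzyl member, 63%, is larger than that at the transition state of the trifluoromethyl member, 44%. Then comes C3-O1, the bond forming at the atom next to N8. C3-O1 at the transition state of the benzyl member, 2.11 Å, is longer than that bond at the transition state of the trifluoromethyl member, 1.86 Å, and the share of its change in bond order that C3-O1 has made at the transition state of the benzyl member, 24%, is smaller than that at the transition state of the trifluoromethyl member, 42%. Bond against bond, N8-H7 is further along than C3-O1 at the transition state of the benzyl member, and O7-H7 and N8-H7 are about equally far along at the transition state of the benzyl member. At the transition state of the trifluoromethyl member, N8-H7, C3-O1 and O7-H7 are about equally far along. The transition state is central in both members.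

The path ends at `C/[N:2]=[C:3](/[NH:8]C(F)(F)F)[O:1][C:5](C)=[O:7]` for the trifluoromethyl member and at `C/N=[C:3](/[NH:8]Cc1ccccc1)[O:1][C:5](C)=[O:7]` for the benzyl member, and the reaction energy in electronic energy between the minima at the two ends of the path at ωB97M-V/def2-TZVP//B3LYP-D3(BJ)/def2-SVP in the gas phase for the trifluoromethyl member, -5.0 kcal/mol, is higher than that for the benzyl member, -7.8 kcal/mol. Does the barrier go along with the N8-H7 distance at the transition state in this pair?

In this pair the lower barrier in electronic energy above the complex of the two partners at ωB97M-V/def2-TZVP//B3LYP-D3(BJ)/def2-SVP in the gas phase goes with the shorter N8-H7 distance at the transition state.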